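Here is the step as you find it drawn: `C/[CH:8]=[CH:5]/OC(F)(F)F.CC(C)[C:4](=[O:3])[O:9][OH:10]>>C[C@@H:8]1[C@@H:5](OC(F)(F)F)[O:10]1.CC(C)[C:4]([OH:3])=[O:9]`. As drawn, from left to right, this step is an epoxidation of an alkene by a peracid (the Prilezhaev reaction). Which bonds have to be made? Three: C8-O10, C5-O10 and H10-O3. Which have to be broken? Two: O10-H10 and O10-O9. Now look at the molecules that own those atoms. On the left you have the alkene `C/[CH:8]=[CH:5]/OC(F)(F)F`, drawn as its E isomer, with C8 and C5 joined by the double bond. What sits on these two carbons? C8 carries a methyl group and one hydrogen; C5 carries one hydrogen and a trifluoromethoxy group, attached through its oxygen. Beside it you have the peracid `CC(C)[C:4](=[O:3])[O:9][OH:10]`. Start at its isopropyl group and you reach C4, which is double-bonded to O3 and single-bonded to O9; O9 is bonded to O10, and O10 carries H10. Now cross to the right. Where does O10 end up? It passes from O9 to the two alkene carbons and bridges C8 and C5 in the epoxide `C[C@H:8]1[O:10][C@@H:5]1OC(F)(F)F`. The ring of this epoxide has three members, two carbons and one oxygen. C8-C5 drops to a single bond, and both C8 and C5 are drawn as stereocentres. And H10? It passes from O10 to O3. The second product is the carboxylic acid `CC(C)[C:4](=[O:9])[OH:3]`, in which C4-O3 drops to a single bond and O9-C4 rises to a double bond. Both levels are run on one set of geometries, from B3LYP-D3(BJ)/def2-SVP; the comparison is of electronic energies in the gas phase; a reaction energy is the difference between the separate, relaxed molecules of the two sides. At B3LYP-D3(BJ)/def2-SVP this step's reaction energy is -51.5 kcal/mol; at ωB97M-V/def2-TZVP it is -53.5 kcal/mol; the shift is -2.0 kcal/mol. In this class, with 503 steps counted, the median shift is -2.0 kcal/mol, with eight of ten between -2.8 kcal/mol and -1.4 kcal/mol; among those counted, this step lies inside that span. For a further step in this class, the reaction energy at ωB97M-V/def2-TZVP is estimated as the one at B3LYP-D3(BJ)/def2-SVP less 2.0 kcal/mol; 0.8 kcal/mol is the margin (how far that span reaches from its median); such a margin covers the move from one level to the other and says nothing of the error left at the second. Worked on this step, -51.5 kcal/mol less 2.0 kcal/mol makes -53.5 kcal/mol: the value at ωB97M-V/def2-TZVP, to the tenth.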